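Nitrous oxide should be a reluctant partner: that would be the first thought on seeing `[N-:1]=[N+:8]=[O:2].CO[C:5](C)=[CH2:4]>>CO[C@:5]1(C)[N:1]=[N:8][O:2][CH2:4]1`. As drawn, from left to right, this step is a 1,3-dipolar cycloaddition of nitrous oxide to an alkene. Partner A is `[N-:1]=[N+:8]=[O:2]`, which bears N1, O2 and N8, and partner B is `[CH2:4]=[C:5](C)OC`, which bears C4 and C5. In partner A, N1 is the end nitrogen, N8 is the central nitrogen and O2 is the oxygen end. Partner B carries a methoxy group and a methyl group on C5, while C4 is a methylene end. Two bonds form, O2-C4 and N1-C5, and they close a five-membered ring of N1, N8, O2, C4 and C5. As drawn, O2-N8 and C4-C5 each drop to a single bond.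

The forecaster reasoned that partner A had low-lying frontier orbitals, poorly matched to most alkenes. It thought that partner A must also bend a great deal to reach the cyclic transition state. The forecaster judged partner B to be an electron-rich alkene. Donation from partner B into the empty orbital of partner A was expected to carry the reaction. The methoxy group on C5 should raise the donor orbital and ease the climb compared with a bare alkene. The forecaster argued that the oxygen end of the dipole would be its electron-rich end. That end would meet C4, where the donor orbital of the alkene should be concentrated. To the forecaster this pairing was a mismatch, so the methoxy group was expected to bring only partial relief. Positive charge was expected to build on C5 as the alkene gave up electrons, with the methoxy oxygen expected to stabilize it. The forecaster reasoned that this should favour O2-C4 and leave the N1-C5 distance clearly longer at the transition state. The forecaster judged that the transition state would be central overall, neither clearly early nor clearly late.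

Now the calculation. For the energies, unless something else is named, an energy here is an electronic energy with zero-point energy at ωB97M-V/def2-TZVP on geometries from B3LYP-D3(BJ)/def2-SVP in the gas phase and a barrier is counted from the separated molecules. The whole step comes to a reaction energy of -5.9 kcal/mol between the separate, relaxed molecules of the two sides, in electronic energy with zero-point energy at ωB97M-V/def2-TZVP//B3LYP-D3(BJ)/def2-SVP in the gas phase. The surroundings get a look as well. At B3LYP-D3(BJ)/def2-SVP, in electronic energy, the SMD (solvation model based on density) continuum model of toluene in place of the gas phase lowers the barrier, counted from the separated molecules, by 1.3 kcal/mol. At B3LYP-D3(BJ)/def2-SVP, in electronic energy, the SMD (solvation model based on density) continuum model of acetonitrile in place of the gas phase lowers the barrier, counted from the separated molecules, by 2.3 kcal/mol. Then comes the height of the climb in the gas phase. Level after level on the same structures (the saddle point and the minima on both sides, from B3LYP-D3(BJ)/def2-SVP), the barrier in electronic energy with zero-point energy above the separated molecules in the gas phase reads 30.1 kcal/mol at B3LYP-D3(BJ)/def2-SVP, 34.4 kcal/mol at M06-2X/6-311+G(d,p), 35.1 kcal/mol at ωB97X-D/6-311+G(d,p), 35.1 kcal/mol at ωB97X-D/def2-SVP and 35.4 kcal/mol at ωB97M-V/def2-TZVP. The blind forecast of 29.0 kcal/mol for the barrier in electronic energy with zero-point energy above the separated molecules at ωB97M-V/def2-TZVP//B3LYP-D3(BJ)/def2-SVP in the gas phase turned out 6.4 kcal/mol too low.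

The orbitals of the two molecules come next. Partner A has the HOMO of partner A at -9.4 eV at B3LYP-D3(BJ)/def2-SVP and the LUMO of partner A at -0.5 eV at B3LYP-D3(BJ)/def2-SVP. Partner B has the HOMO of partner B at -6.1 eV at B3LYP-D3(BJ)/def2-SVP and the LUMO of partner B at 1.0 eV at B3LYP-D3(BJ)/def2-SVP. Set against each other, the gap from the HOMO of partner B to the LUMO of partner A at B3LYP-D3(BJ)/def2-SVP, 5.6 eV, is smaller than the gap from the HOMO of partner A to the LUMO of partner B at B3LYP-D3(BJ)/def2-SVP, 10.4 eV.

Then the saddle point, where the reacting atoms form a ring of five atoms. The new carbon-oxygen bond ends at an O2-C4 distance of 1.42 Å at the product end of the path, and the optimised saddle point has an O2-C4 distance of 2.01 Å at the transition state. The forecast of 2.02 Å for O2-C4 turned out 0.01 Å too long, which counts as a hit. The new carbon-nitrogen bond ends at an N1-C5 distance of 1.50 Å at the product end of the path, and the same structure has an N1-C5 distance of 2.05 Å at the transition state. The forecast of 2.50 Å for N1-C5 turned out 0.45 Å too long.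

Distances are one measure of the two new bonds, and electrons give another. Charges are IAO charges and bond orders are Wiberg bond orders in the IAO basis, at B3LYP-D3(BJ)/def2-SVP. On that measure, the bond order of O2-C4 at the transition state, 0.39, and that of N1-C5, 0.39, are about the same. The bonds of the two partners, at that same point, stand at a bond order of 1.35 for O2-N8 at the transition state, a bond order of 1.38 for C4-C5 and a bond order of 2.07 for N1-N8. Between the molecules, partner A has taken up 0.23 e of charge at the transition state. The path has a single stage. How far along is the saddle point? O2-C4 has covered 41% of the way to its product bond order at the transition state, and N1-C5 has covered 43% of the way to its product bond order. The two forming bonds have made 42% of their change in bond order on average. The blind forecast that the transition state would be central holds: this is a central transition state.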